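The forecaster could see the drawn structures, the list of bonds that change, and the method to be used; it could see no energy, no length and no bond order. The reactant is `NNC(=O)CCC=O`, written with labels as `N[NH:6][C:3](=O)C[CH2:2][CH:7]=O`. In it the nitrogen N6 of the hydrazide group is bonded to the carbonyl carbon C3, and the methylene carbon C2 is bonded to the aldehyde carbon C7. The products are `O=[C:3]1C[CH2:2]1`, a three-membered ring that carries a carbonyl group, and `N[NH:6][CH:7]=O`. Four bonds are involved. C2-C3 forms and N6-C7 forms, while C2-C7 breaks and N6-C3 breaks. The reacting atoms C3, C2, C7 and N6 make up a ring of four atoms at the transition state.

From this the forecaster reasoned that an exchange of two single bonds across one four-membered array would be electronically very unfavourable, since the orbital phases could not suit all four partial bonds at once. It reasoned further that the small carbonyl-bearing ring of the product would make the step costly, and that part of this cost would already be paid when C2 approaches C3. The forecaster argued that the hydrazide group would give up the stabilization between the nitrogen lone pair and the carbonyl group as N6 leaves C3, and that this would be only partly regained at C7. The forecaster thought that C2 would have no neighbouring group to stabilize the charge or radical character it bears while bound to neither partner completely. It also expected N6 to approach C7 at an awkward angle imposed by the four-membered array. A very high barrier was therefore expected. The forecaster reasoned that an energy-consuming step should have a transition state shifted toward the products, so that C2-C3 should be fairly advanced and C2-C7 should already be long.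

The geometry comes first. For the closing carbon-carbon contact of the small ring, the calculation gives C2-C3 at 1.78 Å at the transition state, to be set beside C2-C3 at 1.47 Å at the product end of the path. On this distance, the blind forecast of 1.95 Å for C2-C3 at the transition state was 0.17 Å too long. The bond that releases the formyl carbon starts from C2-C7 at 1.51 Å at the reactant end of the path, and at the saddle point the calculation finds C2-C7 at 2.42 Å at the transition state. On this distance, the forecast of 2.10 Å for C2-C7 was 0.32 Å too short. The two bonds to nitrogen complete the four-membered array, where the calculation places N6-C7 at 1.53 Å and N6-C3 at 1.60 Å. The saddle point carries a single imaginary frequency of 382i cm-1. Within that mode, C2-C3 makes up 64% of the stretching of the four forming and breaking bonds in the imaginary mode, and C2-C7 makes up 26% of the stretching of the four forming and breaking bonds in the imaginary mode.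

The next question is what the climb to this geometry costs. A convention is needed for that: what follows is electronic energy at ωB97M-V/def2-TZVP on geometries from B3LYP-D3(BJ)/def2-SVP in the gas phase wherever nothing else is named, with each barrier counted from the minimum at the reactant end of the path. The calculation gives a barrier in electronic energy above the minimum at the reactant end of the path at ωB97M-V/def2-TZVP//B3LYP-D3(BJ)/def2-SVP in the gas phase that comes to 75.7 kcal/mol. On the barrier, the blind forecast of 78.0 kcal/mol for the barrier in electronic energy above the minimum at the reactant end of the path at ωB97M-V/def2-TZVP//B3LYP-D3(BJ)/def2-SVP in the gas phase was 2.3 kcal/mol too high. The two ends of the path are separated by a 37.9 kcal/mol reaction energy in electronic energy between the minima at the two ends of the path at ωB97M-V/def2-TZVP//B3LYP-D3(BJ)/def2-SVP in the gas phase.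

How far along the exchange does the saddle point lie? Bond lengths alone leave this open, and an electronic gauge is used: bond orders are Wiberg bond orders in the IAO basis and charges are IAO charges, at B3LYP-D3(BJ)/def2-SVP. By that gauge, C2-C3 has covered 55% of the way to its product bond order at the transition state, and C2-C7 has covered 79% of the way to its product bond order. For the bonds to nitrogen, N6-C7 has covered 65% of the way to its product bond order, and N6-C3 has covered 43% of the way to its product bond order. Across the array, the four forming and breaking bonds have made 60% of their change in bond order on average. As to how the changes are distributed, the path has a single stage, and the calculation assigns a synchronicity of 0.87 at the transition state. On the position of the saddle point, the blind forecast that the transition state would be late holds: the transition state is late.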